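Notes to self on the ring opening of `C=C1OC(O)O1`, forecast against calculation.

What the forecaster could see: the drawn structures, the list of bonds that change, the level and the medium. What it could not see: any number from the calculation, so no length, no bond order, no energy.

The structures come before anything else. The labelled reaction is `C=[C:2]1[O:6][CH:8](O)[O:4]1>>O[CH:8]=[O:6].C=[C:2]=[O:4]`. The reactant holds a ring of four atoms: C2, O6, C8 and O4. C2 carries a methylene group outside the ring, and C8 carries a hydroxyl group and a hydrogen. Two ring bonds go: C8-O4 breaks, and C2-O6 breaks. The other two ring bonds stay and change character: C8-O6 rises to a double bond, and C2-O4 rises to a double bond. Two fragments leave, `[O:6]=[CH:8]O` built around C8 and `C=[C:2]=[O:4]` built around C2. The reacting atoms are the four ring atoms themselves.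

Now the forecast, retold briefly. The forecaster reasoned that the two breaking bonds would stretch unequally. It reasoned that pulling on C8-O4 should put positive character on C8, which both neighbouring oxygen atoms could feed with their lone pairs. The forecaster thought that O4 would at the same time take up negative character, and that this would be spread toward C2 and its methylene group. C8-O4 was therefore expected to be strongly stretched at the saddle point. The forecaster argued that C2-O6 would draw less help from such polarization, so it should stay closer to its length in the reactant. On the barrier, the forecaster reasoned that two single bonds would have to lengthen while the new double bonds were still incomplete, which should cost energy. It reasoned that the exocyclic methylene group and the polarization helped by oxygen should take some of that cost away. On the position of the saddle point, the forecaster judged that one bond would be further along than the other, so that overall the transition state should be called central.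

Then the calculation, geometry before energy. In the reactant it gives C8-O4 at 1.44 Å at the reactant end of the path and C2-O6 at 1.37 Å. At the saddle point it gives C8-O4 at 2.06 Å and C2-O6 at 1.56 Å at the transition state. A convention for what comes next: bond orders are Wiberg bond orders in the IAO basis and charges are IAO charges. For the two breaking bonds, the bond order of C2-O6 at the transition state, 0.68, is larger than that of C8-O4, 0.25. The two ring bonds that remain show a bond order of 1.27 for C8-O6 at the transition state and a bond order of 1.38 for C2-O4. In terms of progress, C8-O4 has made 72% of its change in bond order, and C2-O6 has made 34% of its change in bond order. The average is worth noting too: on average the two breaking bonds stand at 53% of their change in bond order. The calculation also gives a synchronicity of 0.63 at the transition state, and the path has a single stage.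

The charges speak to the polarization idea. On the carbon side the calculation gives C8 with a charge of 0.46 e at the reactant end of the path and C8 with a charge of 0.48 e at the transition state. On the oxygen side it gives O4 with a charge of -0.39 e at the reactant end of the path and O4 with a charge of -0.54 e at the transition state.

Energies now, with the convention stated once: unless something else is named, an energy here is an electronic energy at B3LYP-D3(BJ)/def2-SVP in the gas phase, and a barrier is counted from the minimum at the reactant end of the path. The calculation gives a 27.1 kcal/mol barrier in electronic energy above the minimum at the reactant end of the path at B3LYP-D3(BJ)/def2-SVP in the gas phase. Across the ends of the path it gives a reaction energy of -15.3 kcal/mol in electronic energy between the minima at the two ends of the path at B3LYP-D3(BJ)/def2-SVP in the gas phase. As a check with other functionals, the same saddle point gives a barrier in electronic energy above the minimum at the reactant end of the path in the gas phase of 32.2 kcal/mol at M06-2X/def2-TZVP, 29.4 kcal/mol at ωB97M-V/def2-TZVP and 27.1 kcal/mol at B3LYP-D3(BJ)/def2-SVP.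

Verdicts, item by item. On the height of the climb: the blind forecast of 30.0 kcal/mol for the barrier in electronic energy above the minimum at the reactant end of the path at B3LYP-D3(BJ)/def2-SVP in the gas phase came out 2.9 kcal/mol too high. On C8-O4: the blind forecast of 2.05 Å for C8-O4 at the transition state came out 0.01 Å too short, which counts as a hit. On C2-O6: the forecast of 1.75 Å for C2-O6 came out 0.19 Å too long. On where the saddle point lies: the blind forecast that the transition state would be central holds: the saddle point is central.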